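`CS[C:8](=[S:2])[O:6][c:4]1cccc(-c2cccnc2)c1`

The bond to be made is C4-S2 and the bond to be broken is C4-O6, as drawn in `CS[C:8](=[S:2])[O:6][c:4]1cccc(-c2cccnc2)c1>>CS[C:8]([S:2][c:4]1cccc(-c2cccnc2)c1)=[O:6]`. As drawn, from left to right, this step is a 1,3 shift of an aryl group from oxygen to sulfur in O-aryl thiono compounds. The reactant is a neutral molecule that carries no formal charge. Its central carbon, C8, has three neighbours: S2 through a double bond, O6 through a single bond, and a sulfur atom that bears a methyl group. S2 is terminal, with C8 as its sole neighbour. O6 has two neighbours, C8 and C4, and links the thiocarbonyl carbon to the aryl group. The atoms C4, O6, C8 and S2 form a chain, and in that chain S2 stands three bonds from C4. C4 is a carbon of a benzene ring; each of its two ring neighbours bears a hydrogen atom, and O6 is its sole substituent. A pyridine ring is attached to the benzene ring at the position meta to C4, through the pyridine carbon next but one to the nitrogen. In the product, C4-S2 is the new bond: S2 now bears C4 and C8, and O6 is terminal on C8. O6-C8 rises to a double bond and C8-S2 drops to a single bond. C8 is now a carbonyl carbon between two sulfur atoms, one bearing the methyl group, the other the aryl group. The two barriers told here count from the reactant at its lowest located minimum; in this class one molecule passes through the saddle point; all at B3LYP-D3(BJ)/def2-SVP, geometries and harmonic frequencies too, as an ideal gas at 298.15 K and 1 atm. The Gibbs free energy of activation is the electronic barrier plus the changes in zero-point energy and thermal enthalpy, plus the entropy term, which is minus the temperature times the change in entropy. This step's barrier is 40.6 kcal/mol in electronic energy and 39.5 kcal/mol in free energy: a correction of -1.1 kcal/mol. Four in five of 253 counted steps of the class show a correction from -1.8 kcal/mol to -0.4 kcal/mol, median -1.1 kcal/mol; this step's correction lies inside that range. Take 1.1 kcal/mol off a further step's electronic barrier to estimate its barrier in free energy; of the class's counted steps at least four in five lay within the margin, 0.7 kcal/mol. Checked on this step itself: 39.5 kcal/mol from the rule, 39.5 kcal/mol from the calculation, a distance of 0.0 kcal/mol, inside the margin.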